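The bonds at stake are those of this reaction: `c1c(C(=O)N[C@@H]2NC(=O)NC=C2F)ccc(-[c:11]2[n:10][n:8][c:5]([n:9][n:3]2)C)c1.[CH:4]1[C@@H]2C[C@@H](CC2)[CH:1]=1>>C1[C@H]2CC[C@@H]1[C@@H:4]1[C@H:1]2[C@@:11]2([N:3]=[N:9][C@@:5]1(C)[N:8]=[N:10]2)c1ccc(cc1)C(=O)N[C@H]1C(F)=CNC(=O)N1`. The reaction is a cycloaddition of an alkene to a tetrazine, as far as the bicycle that still holds nitrogen.

Two bonds form: C11-C1 and C5-C4. Each joins a ring carbon of the substrate to an alkene carbon of the norbornene. No bond breaks. C1-C4 becomes a single bond. The substrate holds a six-membered ring of two carbons and four nitrogens. In that ring, N3-C11, C11-N10, C5-N9 and C5-N8 drop to single bonds, while N9-N3 and N10-N8 rise to double bonds.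

What sits on the reacting atoms? C5 carries a methyl group. C11 carries a benzene ring, and that ring bears an amide group in the para position. C1 and C4 each hold one hydrogen and a bond to a bridgehead carbon. So the two reacting carbons of the substrate bear different groups, while the two alkene carbons bear like ones. A neural network potential named OrbMol v2 provided coordinates and energies. The potential was trained to match ωB97M-V/def2-TZVPD. Geometries and energies both include a correction from a small network taught on similar steps at the potential's target DFT level.

Do the two new bonds have the same length at the transition state? C11-C1 at the saddle point, 2.19 Å, is longer than C5-C4, 2.15 Å. For comparison, the finished bonds show C11-C1 at 1.56 Å at the product end of the path and C5-C4 measuring 1.55 Å in the path's last minimum.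

How much bonding do those two contacts hold at the saddle point? Wiberg bond orders and charges were taken from GFN2-xTB. The new bonds carry a C11-C1 bond order of 0.26 at the saddle point and a C5-C4 bond order of 0.30.

What has happened to the alkene bond in the same picture? The calculation gives a C1-C4 bond order of 1.52.

And the ring of the substrate? The ring bonds at C11 show an N3-C11 bond order of 1.26 and a C11-N10 bond order of 1.21. The ring bonds at C5 show a C5-N9 bond order of 1.25 and a C5-N8 bond order of 1.22. The two nitrogen-nitrogen bonds show an N9-N3 bond order of 1.51 and an N10-N8 bond order of 1.56.

Between the two molecules, which one gives electrons and which one receives them? The norbornene has given up electron density at the saddle point; the substrate has taken up electron density at the saddle point.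

What is the barrier, and what energy does the whole step carry? The measure is gas-phase electronic energy, from the separated molecules. The computation returns a barrier that comes to 7.8 kcal/mol. For the whole step, the computed figure is an energy change of -29.2 kcal/mol, between the separate, relaxed molecules of the two sides. The barrier comes from one initial conformer.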